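`CCC(=O)[C:10]1=[CH:1][CH:5]=[C:2](C)[CH2:7][S:4](=O)(=O)[CH2:9]1`

Take the reactant and look at the sulfur first. S4 carries two oxygens and stands between two methylene carbons, C7 and C9. C7 is joined to C2, which bears a methyl group, and C9 is joined to C10, which bears the propionyl group. The ring of this sulfone has seven members.

Here is the step as drawn: `CCC(=O)[C:10]1=[CH:1][CH:5]=[C:2](C)[CH2:7][S:4](=O)(=O)[CH2:9]1>>CCC(=O)[C:10](/[CH:1]=[CH:5]\[C:2](C)=[CH2:7])=[CH2:9].O=[S:4]=O`.

As drawn, from left to right, this step is a cheletropic loss of sulfur dioxide from a 2,7-dihydrothiepine 1,1-dioxide to a hexa-1,3,5-triene whose middle double bond is cis along the chain.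

Which bonds must go? C7-S4 and C9-S4 both break, and the sulfur leaves with its two oxygens. You can also read the rest off the drawing: C7-C2, C5-C1 and C10-C9 each rise to a double bond, while C2-C5 and C1-C10 each drop to a single bond.

How high should the climb be? The forecaster reasoned that a seven-membered ring would be flexible enough for the developing triene to stay close to planar. That would make the barrier lower than for a five-membered sulfone. The propionyl group should help slightly through conjugation of its carbonyl with the developing double bond at C9, and the methyl group should be a spectator. The forecaster reasoned that both carbon-sulfur bonds would still need to stretch substantially at the transition state.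

And the energy of the whole step? The forecaster reasoned that the broken carbon-sulfur bonds and the new carbon-carbon pi bonds would roughly balance once the added conjugation was counted. It expected the products to stay above the reactant because it mistook sulfur dioxide, which is a stable molecule, for a poorly stabilised fragment, and because the fragments would lose their mutual dispersion attraction.

Before you quote any figure, fix the terms: unless something else is named, an energy here is an electronic energy at ωB97M-V/def2-TZVP on geometries from B3LYP-D3(BJ)/def2-SVP in the gas phase, and a barrier is counted from the reactant at its lowest located minimum.

So how high is the saddle point? The calculation gives a barrier of 38.6 kcal/mol in electronic energy above the reactant at its lowest located minimum at ωB97M-V/def2-TZVP//B3LYP-D3(BJ)/def2-SVP in the gas phase.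

The blind forecast of 31.0 kcal/mol for the barrier in electronic energy above the reactant at its lowest located minimum at ωB97M-V/def2-TZVP//B3LYP-D3(BJ)/def2-SVP in the gas phase was 7.6 kcal/mol too low.

From where do you count? You have one molecule here, and the minimum at the reactant end of the path is a starting point of its own. Counted from there, the step has a barrier of 38.6 kcal/mol in electronic energy above the minimum at the reactant end of the path at ωB97M-V/def2-TZVP//B3LYP-D3(BJ)/def2-SVP in the gas phase.

Now keep the geometries and change the level. In the calculation, the barrier in electronic energy above the reactant at its lowest located minimum in the gas phase, always with the saddle point and the minima on both sides as optimised at B3LYP-D3(BJ)/def2-SVP, comes to 23.3 kcal/mol at B3LYP-D3(BJ)/def2-SVP, 34.2 kcal/mol at M06-2X/6-31G(d), 33.1 kcal/mol at ωB97X-D/def2-SVP and 38.6 kcal/mol at ωB97M-V/def2-TZVP.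

Set beside the level of the geometries, in electronic energy in the gas phase, the change from B3LYP-D3(BJ)/def2-SVP to M06-2X/6-31G(d)//B3LYP-D3(BJ)/def2-SVP raises the barrier, counted from the reactant at its lowest located minimum, by 10.9 kcal/mol.

Likewise, in electronic energy in the gas phase, the change from B3LYP-D3(BJ)/def2-SVP to ωB97X-D/def2-SVP//B3LYP-D3(BJ)/def2-SVP raises the barrier, counted from the reactant at its lowest located minimum, by 9.8 kcal/mol.

Where does the step lead? The path has a reaction energy in electronic energy between the minima at the two ends of the path at ωB97M-V/def2-TZVP//B3LYP-D3(BJ)/def2-SVP in the gas phase that comes to 22.9 kcal/mol.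

It also has a reaction energy in electronic energy between the minima at the two ends of the path at B3LYP-D3(BJ)/def2-SVP in the gas phase that comes to 13.0 kcal/mol.

The products give a reaction energy in electronic energy between the separate, relaxed molecules of the two sides at ωB97M-V/def2-TZVP//B3LYP-D3(BJ)/def2-SVP in the gas phase that comes to 28.0 kcal/mol.

The blind forecast of 9.0 kcal/mol for the reaction energy in electronic energy between the separate, relaxed molecules of the two sides at ωB97M-V/def2-TZVP//B3LYP-D3(BJ)/def2-SVP in the gas phase was 19.0 kcal/mol too low.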